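Look at the two rings on the board, `FC(F)(F)[n:2]1[n:7][cH:4][n:8][n:9]1` and `COc1ccc(-[n:2]2[n:7][cH:4][n:8][n:9]2)cc1`. Each is a five-membered ring of four nitrogens and one carbon. What differs? One group, on N2: a trifluoromethyl group in the first, a 4-methoxyphenyl group in the second. And where does N2 stand in the reaction? N2-N9 breaks, C4-N8 breaks as well, and N8 and N9 leave as `N#N`. So you can see that the change sits directly on an atom that loses a bond. What stays behind is an open chain with a negative charge drawn on N2 and a positive charge drawn on N7.

What would you expect from these structures? The forecaster reasoned that negative charge would gather on N2 as the ring opens. It argued that the 4-methoxyphenyl ring would push density into the five-membered ring and steady the reactant, and that it would repel the charge on N2. The forecaster thought that the trifluoromethyl group would drain the lone pair of N2 and weaken the reactant ring, and that it would stabilise the charge on N2 by induction. It concluded that the trifluoromethyl member would have the lower barrier, and it guessed a figure for the gap.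

Energies are given in electronic energy at ωB97M-V/def2-TZVP//B3LYP-D3(BJ)/def2-SVP in the gas phase, unless something else is named, and a barrier is counted from the reactant at its lowest located minimum. The blind forecast that the trifluoromethyl member would have the lower barrier holds: the barrier in electronic energy above the reactant at its lowest located minimum at ωB97M-V/def2-TZVP//B3LYP-D3(BJ)/def2-SVP in the gas phase for the trifluoromethyl member, 38.4 kcal/mol, is lower than that for the 4-methoxyphenyl member, 49.2 kcal/mol. As to the size of the gap, the blind forecast of 3.0 kcal/mol for the gap by which the trifluoromethyl member would lie below the other, both barriers taken in electronic energy above the reactant at its lowest located minimum at ωB97M-V/def2-TZVP//B3LYP-D3(BJ)/def2-SVP in the gas phase, came out 7.8 kcal/mol too small. Now for the difference between the two members: the barrier in electronic energy above the reactant at its lowest located minimum at ωB97M-V/def2-TZVP//B3LYP-D3(BJ)/def2-SVP in the gas phase of the trifluoromethyl member lies 10.8 kcal/mol below that of the 4-methoxyphenyl member.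

Now you look inside the two transition states. Which bond do you ask about? N2-N9, at the atom that carries the changed group. The calculation gives an N2-N9 distance of 2.31 Å at the transition state of the trifluoromethyl member and an N2-N9 distance of 2.28 Å at the transition state of the 4-methoxyphenyl member. Then comes C4-N8, the other bond that breaks, and with it the question of how far each bond has come. The bond orders are of Wiberg's kind, in the IAO basis, at B3LYP-D3(BJ)/def2-SVP. The two members are about the same in the C4-N8 distance, the share of its change in bond order that C4-N8 has made and the share of its change in bond order that N2-N9 has made, all at the transition state. And the position of the saddle point along the path? The transition state is late in both members.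

Where does the step end? You arrive at `C#[N+][N-]C(F)(F)F` and `C#[N+][N-]c1ccc(OC)cc1`, each beside the departing dinitrogen. The reaction energy in electronic energy between the separate, relaxed molecules of the two sides at ωB97M-V/def2-TZVP//B3LYP-D3(BJ)/def2-SVP in the gas phase for the trifluoromethyl member, 11.3 kcal/mol, is lower than that for the 4-methoxyphenyl member, 22.9 kcal/mol. Finally, compare the two barriers once more: the barrier in electronic energy above the reactant at its lowest located minimum at B3LYP-D3(BJ)/def2-SVP in the gas phase for the 4-methoxyphenyl member, 41.2 kcal/mol, is higher than that for the trifluoromethyl member, 33.2 kcal/mol.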